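The step as drawn: `c1c(ccc(c1)C(N1[CH:5]CC[C@@H]1c1c(Cl)cccc1)=O)-c1c(noc1C)C.N#C[CH:6]=[CH2:4]>>[C@H:5]1([CH2:4][CH:6]C#N)N([C@H](CC1)c1c(cccc1)Cl)C(c1ccc(-c2c(C)noc2C)cc1)=O`. In the substrate, C5 is a carbon of a five-membered ring. It carries one hydrogen, is drawn as the radical centre, and is bonded to the ring nitrogen. That nitrogen bears a carbonyl group. The chlorophenyl ring stands on the other ring carbon next to nitrogen, and C5 itself has no such ring on it. In the acrylonitrile, C4 is the methylene end of the double bond, and C6 carries one hydrogen and the cyano group.

In kind, the step is an addition of a carbon radical to an alkene bearing an acceptor group.

What has to change? C5-C4 forms and C4-C6 falls to a single bond. In the product, the radical centre is drawn on C6, next to the cyano group. Nothing is drawn as breaking.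

What has to be known is the geometry of the transition state. How close are C5 and C4 there, and what has become of the double bond? The computed structure has a C5-C4 length of 2.29 Å in the transition structure and a C4-C6 distance of 1.36 Å at the saddle point. A distance needs a reference, so what do the two sides offer? The acrylonitrile double bond in the reactant shows C4-C6 at 1.33 Å at the reactant end. The product shows a C5-C4 distance of 1.54 Å at the path's product end and a C4-C6 distance of 1.49 Å at the product end.

Now the energies, and what they rest on. The neural network potential OrbMol v2 supplied coordinates and energies. For what comes next, energies are gas-phase electronic energy, measured from the complex of the two partners.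

What is the barrier? For this addition the calculation finds a barrier that comes to 6.4 kcal/mol. And where does the step finish? The computed answer is a reaction energy of -21.1 kcal/mol between the minima at either end. Only one starting conformer and arrangement of the partners was followed. The potential approximates ωB97M-V/def2-TZVPD.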